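B: In `C[C:5](/[CH:9]=[C:4](/OC(F)(F)F)[CH:3]=[CH2:2])=[C:7]=O>>C[C:5]1=[CH:9][C:4](OC(F)(F)F)=[CH:3][CH2:2][C:7]1=O`, where between the two ends of the path does the saddle point lie?

A: As drawn, from left to right, this step is a six-electron ring closure of a dienylketene to a cyclohexa-2,4-dienone.

B: Which bonds does that ask for, going by the drawing?

A: One bond forms, C7-C2, and none breaks. C7 is the ketene carbon, bonded to oxygen and to C5, and C2 is the methylene end of the chain. The drawn product has a six-membered carbon ring.

B: And the rest of the chain?

A: The drawn bonds shift along it. C7-C5, C9-C4 and C3-C2 each drop to a single bond, while C5-C9 and C4-C3 each rise to a double bond.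

B: What sits on or next to the reacting atoms?

A: C5 bears the methyl group and C4 bears the trifluoromethoxy group, with C9 between them. C7 keeps its oxygen, now as the ketone of the product.

B: Then these are the open questions: how long is C7-C2 at the saddle point, how far has it come, and where do the other bonds stand there?

A: The charges are IAO charges and the bond orders are of Wiberg's kind, in the IAO basis, at B3LYP-D3(BJ)/def2-SVP. The optimised structures show C7-C2 at 2.26 Å at the transition state and C7-C2 at 1.53 Å at the product end of the path.

B: And its bond order?

A: The new bond has a C7-C2 bond order of 0.26 at the transition state. C7-C2 has made 26% of its change in bond order.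

B: What of the three bonds that drop to single bonds?

A: Their computed values are a C7-C5 bond order of 1.43, a C9-C4 bond order of 1.52 and a C3-C2 bond order of 1.62.

B: And the two that rise to double bonds?

A: The same structure holds a C5-C9 bond order of 1.27 and a C4-C3 bond order of 1.24.

B: Does either end of the new bond take up electrons on the way in?

A: The calculation has a charge of 0.44 e on C7 at the reactant end of the path and a charge of 0.39 e on C7 at the transition state. The methylene end shows a charge of -0.28 e on C2 at the reactant end of the path and a charge of -0.32 e on C2 at the transition state.

B: Is this one saddle point between the two minima, and where does it lie?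

A: The structure has a single imaginary frequency of 470i cm-1. The saddle point is early, and the path has a single stage.

B: How high is it?

A: The level is M06-2X/def2-TZVP//B3LYP-D3(BJ)/def2-SVP in the gas phase and the energies are given in free energy (harmonic, 1 M), unless something else is named; a barrier is counted from the minimum at the reactant end of the path. The closure has a 12.2 kcal/mol barrier in free energy (harmonic, 1 M) above the minimum at the reactant end of the path at M06-2X/def2-TZVP//B3LYP-D3(BJ)/def2-SVP in the gas phase.

B: Where does the step end?

A: It ends with a reaction energy in free energy (harmonic, 1 M) between the minima at the two ends of the path at M06-2X/def2-TZVP//B3LYP-D3(BJ)/def2-SVP in the gas phase that comes to -29.4 kcal/mol.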